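In `C[C:6](N)=[O:9].C=[CH:7][O:2]C>>C=[CH:7][O:9][C:6](C)(N)[O:2]C`, O2-C6 and C7-O9 have to be made and C7-O2 has to be broken. In this step, as in every member of its class, two carbon-oxygen bonds form, a carbon-oxygen bond breaks and a carbon-oxygen double bond becomes a single bond; the members are steps that start from two molecules, all from a public data set and recomputed here. Of a structure only the changing bonds, and which of them have an atom in common, decide on membership; 10 non-hydrogen atoms is the largest member's size. The molecule on the left, `C[C:6](N)=[O:9]`, is acetamide: C6 is its carbonyl carbon, and it carries a methyl group and an amino group beside its double bond to O9. The molecule on the right, `C=[CH:7][O:2]C`, is methyl vinyl ether. Its C7 is the inner carbon of the vinyl group, with one hydrogen and a double bond to a methylene end, and its O2 joins C7 to a methyl group. Each partner hands an oxygen to the carbon of the other: the ether oxygen O2 goes to the carbonyl carbon C6, and the carbonyl oxygen O9 goes to the vinyl carbon C7. C6-O9 drops to a single bond in the same step. At the saddle point the reacting atoms C6, O9, C7 and O2 form a ring of four atoms. In the product, `C=[CH:7][O:9][C:6](C)(N)[O:2]C`, C6 bears O2 and O9 beside its methyl and amino groups, and O9 now carries the vinyl group through C7.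

Gas phase, electronic energies, barriers from the separated molecules; the geometries come from B3LYP-D3(BJ)/def2-SVP. 69.2 kcal/mol at B3LYP/def2-SVP, 63.9 kcal/mol at B3LYP-D3(BJ)/def2-SVP: this step's barrier moves by -5.3 kcal/mol between the two. In its class, 102 steps computed alike, the same change comes to -4.5 kcal/mol in the median and to between -6.0 kcal/mol and -3.7 kcal/mol in eight of ten: this step lies inside that span. To estimate the barrier at B3LYP-D3(BJ)/def2-SVP of a next step computed alike, take its barrier at B3LYP/def2-SVP, add the median of the class and keep 1.5 kcal/mol as allowance; eight of ten or more of the counted steps lay inside. This step's own barriers, 69.2 kcal/mol at B3LYP/def2-SVP and 63.9 kcal/mol at B3LYP-D3(BJ)/def2-SVP, differ by 5.3 kcal/mol; adding the median gives 64.7 kcal/mol and leaves 0.8 kcal/mol: within the allowance. This step is one of the 102 steps counted.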